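`O=[N+]([O-])[C:8]1=[C:7](C(F)(F)F)[O:5][C:9](=[O:3])[C:1]1=[O:6]>>[O+:3]#[C-:9].O=[N+]([O-])[C:8]([C:7](C(F)(F)F)=[O:5])=[C:1]=[O:6]`

`CC[C:8]1=[C:7](C(F)(F)F)[O:5][C:9](=[O:3])[C:1]1=[O:6]>>CC[C:8]([C:7](C(F)(F)F)=[O:5])=[C:1]=[O:6].[C-:9]#[O+:3]`

The two reactions drawn here belong to one class: read from left to right, each is a loss of carbon monoxide from a furan-2,3-dione to an alpha-oxoketene.

The nitro member and the ethyl member start from the same kind of five-membered ring, and the same thing happens to it. The ring holds one oxygen, O5, and four carbons. C9 carries O3 and is bonded to O5, which makes it the carbonyl of a cyclic ester. C1 carries O6 as a ketone. C7 and C8 share the ring double bond, and C7 carries a trifluoromethyl group in both members. Two bonds break: O5-C9 and C9-C1. That lets C9 leave with O3 and opens the ring. C7-O5 rises to a double bond, C8-C7 drops to a single bond, C1-C8 rises to a double bond, and C9-O3 rises to a triple bond. The one group that is changed stands on C8: a nitro group in the nitro member, an ethyl group in the ethyl member. C8 keeps its three neighbours, and the group sits on this atom, whose two ring bonds change order and which is next to C1, one end of the breaking C9-C1 bond. The products are carbon monoxide, made of C9 and O3, and an open-chain alpha-oxoketene, with O6 still on C1 and both the trifluoromethyl ketone and the changed group on C8.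

Which barrier is the lower is said only for gaps over 1.0 kcal/mol; the zero of both barriers is the reactant at its lowest located minimum; the geometries come from B3LYP-D3(BJ)/def2-SVP for both kinds of energy, the harmonic frequencies from the same level; the barriers are told at B3LYP-D3(BJ)/def2-SVP, in the gas phase, all of them; a zero-point-corrected energy holds the electronic energy and the zero-point energy of the harmonic vibrations.

In electronic energy the calculation gives 22.5 kcal/mol for the nitro member and 28.4 kcal/mol for the ethyl member; the gap is 5.9 kcal/mol, and the lower barrier is the nitro member's.

In the zero-point-corrected energy the barrier is 20.0 kcal/mol for the nitro member and 25.8 kcal/mol for the ethyl member; the nitro member's is the lower by 5.8 kcal/mol.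

The nitro member's barrier moves by -2.5 kcal/mol from electronic energy to the zero-point-corrected energy, the ethyl member's by -2.6 kcal/mol; the gap between the two, counted as the ethyl member's barrier less the nitro member's, changes from +5.9 kcal/mol to +5.8 kcal/mol, by 0.1 kcal/mol.

With 345 pairs of 238 reactions of this class counted, the median size of a barrier's move is 2.8 kcal/mol, that of a gap's move 0.1 kcal/mol; 0.2 kcal/mol or less holds for eight of ten gaps; counted over the 196 pairs whose gap is called in electronic energy: the same order in the zero-point-corrected energy in 191, the other order in none, too close to call in 5; this pair is among those counted.

With a further pair of the class in view, what the gap is in electronic energy serves as the estimate in the zero-point-corrected energy, and 0.2 kcal/mol is what eight of ten keep within; against a gap's 0.1 kcal/mol, a barrier's own median move is 2.8 kcal/mol: twice as much or more; these numbers are on the change of the kind of energy alone, not on how true the harmonic treatment is.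

This pair's gap moves by 0.1 kcal/mol, within the 0.2 kcal/mol that eight of ten keep; the nitro member has the lower barrier in electronic energy and in the zero-point-corrected energy alike: the order holds.

How often such an estimate holds was counted on some computed cases of the class; for further cases it may hold less often.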